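Start with the groups you can read off this step: `CCC[C:9]1=[C:4](C)[O:2][C:7](=[O:1])[C:5]1=[O:6]>>CCC[C:9]([C:4](C)=[O:2])=[C:5]=[O:6].[C-:7]#[O+:1]`. The step drawn here, read from left to right, is a loss of carbon monoxide from a furan-2,3-dione to an alpha-oxoketene. The reactant is a five-membered ring, and a propyl group and a methyl group stand on its carbon-carbon double bond. Which atoms carry them? The propyl group sits on C9 and the methyl group on C4, with C9-C4 as the double bond between them. The ring oxygen O2 links C4 to C7. C7 is a carbonyl carbon bearing O1, and its other neighbour is C5, a ketone carbon bearing O6 and bonded to C9. What do you find on the product side? You find two molecules. One is carbon monoxide, made of C7 and O1 alone, drawn with a triple bond, a formal minus charge on C7 and a formal plus charge on O1. The other is an open chain in which C9 carries the propyl group, an acetyl group built from C4, its methyl group and O2, and the ketene unit of C5 and O6. Which bonds are gone? O2-C7 breaks, and C7-C5 breaks. Which are new? No two atoms that were apart become bonded. Between old partners, C5-C9 rises to a double bond, O2-C4 rises to a double bond, and C9-C4 drops to a single bond.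

A reaction energy is the difference between the separate, relaxed molecules of the two sides; the geometries come from B3LYP-D3(BJ)/def2-SVP and stay the same at both levels; the comparison is of electronic energies in the gas phase. This step's reaction energy reads 23.0 kcal/mol at B3LYP-D3(BJ)/def2-SVP and 16.3 kcal/mol at ωB97M-V/def2-TZVP: a shift of -6.7 kcal/mol. Over 350 counted steps of this class, the same change of level shifts the reaction energy by -8.0 kcal/mol in the median, by -8.7 kcal/mol to -6.3 kcal/mol in eight of ten; this step is among those counted and lies inside that span. For a further step in this class, its reaction energy at B3LYP-D3(BJ)/def2-SVP less 8.0 kcal/mol stands for the one at ωB97M-V/def2-TZVP, allowing 1.7 kcal/mol, that span's farthest reach from its median; that margin is on the change of level alone. Worked on this step, 23.0 kcal/mol less 8.0 kcal/mol makes 15.0 kcal/mol; the value computed at ωB97M-V/def2-TZVP is 16.3 kcal/mol, a gap of 1.3 kcal/mol, inside the margin.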